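`COc1ccc([N@@+:8](C)([CH2:9][C:3]#[CH:6])[O-:7])cc1>>COc1ccc([N:8](C)[O:7][CH:6]=[C:3]=[CH2:9])cc1`

As drawn, from left to right, this step is a [2,3] shift of propargylamine N-oxides to O-allenyl hydroxylamines.

Which bonds have to be made and broken? C6-O7 forms and C9-N8 breaks. O7 has one bond in the reactant, to N8, and two in the product, to N8 and C6.

What does the carbon chain look like on each side? C9, C3 and C6 form an unbranched chain in both structures. In the reactant, C3-C9 is a single bond and C6-C3 is a triple bond. In the product, both are double bonds, and C3 is the central atom of an allene.

What sits at the reacting atoms? In the reactant, N8 bears a formal positive charge and is a stereocentre as drawn, with four substituents: O7, which bears a formal negative charge, C9, a methyl group and a para-methoxyphenyl group. In the product, N8 and O7 are neutral, and N8 has three substituents. C6 carries one hydrogen on both sides, C3 carries none, and C9 is a methylene carbon on both sides, at the end of the allene in the product.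

A solvent model enters by single points alone, on the geometries optimised in the gas phase; every barrier is taken from the reactant at its lowest located minimum; every barrier here is an electronic energy at B3LYP-D3(BJ)/def2-SVP.

For this step the calculation gives a barrier of 15.5 kcal/mol in a conductor-like polarizable continuum model of acetonitrile and of 14.5 kcal/mol in the SMD (solvation model based on density) continuum model of acetonitrile; the shift with the change of model is -1.0 kcal/mol.

In the class as counted, 36 steps, the shift of the barrier has -1.1 kcal/mol as its median and -1.7 kcal/mol to -0.8 kcal/mol as the span of eight in ten; this step belongs to those counted and lies within that span.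

For a further step that belongs to this class, to get the barrier in the SMD model of acetonitrile, take 1.1 kcal/mol off the one in the conductor-like model of acetonitrile, plus or minus 0.6 kcal/mol (so far does the span reach from its median); the margin is as wide as the shift scatters in the class and says nothing of a model's accuracy; at 0.6 kcal/mol the margin is over half of the median's 1.1 kcal/mol: the rule says which way the barrier shifts rather than how far.

This step's barrier by the rule is 15.5 kcal/mol less 1.1 kcal/mol, which is 14.4 kcal/mol; the calculation in the SMD model of acetonitrile gives 14.5 kcal/mol, so that 0.1 kcal/mol lies between the two, inside the margin; the barrier in the conductor-like model of acetonitrile, left as it is, lies 1.0 kcal/mol from the value computed in the SMD model of acetonitrile. On the same geometries the more reliable ωB97M-V/def2-TZVP puts this step's gas-phase barrier 10.4 kcal/mol higher than B3LYP-D3(BJ)/def2-SVP does.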